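`CCOC[CH2:6][N+:2]#[C-:5]`

What is the barrier of this step, and what number does it take under each kind of energy, level and medium?

C6 is a methylene carbon bonded to N2 of the isocyanide group and to the ethoxymethyl chain. C5 is the terminal carbon of that group and is bonded to N2 alone. N2 bears a formal positive charge and C5 a formal negative one. The ether oxygen stands on the carbon next to C6. As drawn, the step is `CCOC[CH2:6][N+:2]#[C-:5]>>CCOC[CH2:6][C:5]#[N:2]`. The step drawn here, read from left to right, is a rearrangement of an isocyanide to a nitrile. Bond C6-C5 forms and C6-N2 breaks.

The forecaster pictured C6 bridging N2 and C5 at the saddle point. It reasoned that the ether oxygen could offer C6 no direct conjugation. The forecaster thought the ethyl and ether portions would be spectators. It judged that the effect of the chain on the barrier would be small. The forecaster reasoned that the carbon-carbon single bond formed would be stronger than the carbon-nitrogen single bond broken. It expected the nitrile to avoid the formal charge separation of the isocyanide. It concluded that the step should release energy and that the remote ether should hardly matter.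

For the numbers that now come, the level is ωB97M-V/def2-TZVP//B3LYP-D3(BJ)/def2-SVP in the gas phase and the energies are given in electronic energy, unless something else is named; a barrier is counted from the reactant at its lowest located minimum. The calculation gives the step a barrier of 39.4 kcal/mol in electronic energy above the reactant at its lowest located minimum at ωB97M-V/def2-TZVP//B3LYP-D3(BJ)/def2-SVP in the gas phase. On the height of this saddle point, the blind forecast of 38.0 kcal/mol for the barrier in electronic energy above the reactant at its lowest located minimum at ωB97M-V/def2-TZVP//B3LYP-D3(BJ)/def2-SVP in the gas phase was 1.4 kcal/mol too low, which counts as a hit.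

One saddle point still carries several numbers, and the kind of energy is the first thing to vary. Next comes a barrier of 37.7 kcal/mol in electronic energy with zero-point energy above the reactant at its lowest located minimum at ωB97M-V/def2-TZVP//B3LYP-D3(BJ)/def2-SVP in the gas phase. After that stands a barrier of 37.6 kcal/mol in enthalpy above the reactant at its lowest located minimum at ωB97M-V/def2-TZVP//B3LYP-D3(BJ)/def2-SVP in the gas phase. Then comes a barrier of 37.2 kcal/mol in free energy (harmonic, 1 atm) above the reactant at its lowest located minimum at ωB97M-V/def2-TZVP//B3LYP-D3(BJ)/def2-SVP in the gas phase. The treatment of low modes after Grimme gives each vibration an entropy between that of a harmonic oscillator and that of a free rotor, closer to the rotor the softer the vibration, while zero-point energy and enthalpy stay harmonic. This treatment brings a barrier of 37.5 kcal/mol in free energy (low modes after Grimme, 1 atm) above the reactant at its lowest located minimum at ωB97M-V/def2-TZVP//B3LYP-D3(BJ)/def2-SVP in the gas phase. The other standard state brings a barrier of 37.2 kcal/mol in free energy (harmonic, 1 M) above the reactant at its lowest located minimum at ωB97M-V/def2-TZVP//B3LYP-D3(BJ)/def2-SVP in the gas phase. Its counterpart for the soft modes is a barrier of 37.5 kcal/mol in free energy (low modes after Grimme, 1 M) above the reactant at its lowest located minimum at ωB97M-V/def2-TZVP//B3LYP-D3(BJ)/def2-SVP in the gas phase.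

The level of theory is the second thing to vary. Keeping the structures of the saddle point and of the minima on both sides as B3LYP-D3(BJ)/def2-SVP gave them, the barrier in electronic energy above the reactant at its lowest located minimum in the gas phase is 44.6 kcal/mol at B3LYP-D3(BJ)/def2-SVP, 41.3 kcal/mol at B3LYP-D3(BJ)/6-31G(d), 41.6 kcal/mol at B3LYP-D3(BJ)/def2-TZVP, 45.7 kcal/mol at ωB97X-D/def2-SVP and 39.4 kcal/mol at ωB97M-V/def2-TZVP. Measured from the level of the geometry, in electronic energy in the gas phase, the change from B3LYP-D3(BJ)/def2-SVP to B3LYP-D3(BJ)/6-31G(d)//B3LYP-D3(BJ)/def2-SVP lowers the barrier, counted from the reactant at its lowest located minimum, by 3.3 kcal/mol. Likewise, in electronic energy in the gas phase, the change from B3LYP-D3(BJ)/def2-SVP to B3LYP-D3(BJ)/def2-TZVP//B3LYP-D3(BJ)/def2-SVP lowers the barrier, counted from the reactant at its lowest located minimum, by 3.0 kcal/mol. In the same comparison, in electronic energy in the gas phase, the change from B3LYP-D3(BJ)/def2-SVP to ωB97X-D/def2-SVP//B3LYP-D3(BJ)/def2-SVP raises the barrier, counted from the reactant at its lowest located minimum, by 1.1 kcal/mol.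

Four further shifts close the survey. First, going from the gas phase to a conductor-like polarizable continuum model of acetonitrile at B3LYP-D3(BJ)/def2-SVP, in electronic energy, moves the barrier, counted from the reactant at its lowest located minimum, by 0.1 kcal/mol, which counts as about the same. Next, going from the gas phase to the SMD (solvation model based on density) continuum model of acetonitrile at B3LYP-D3(BJ)/def2-SVP, in electronic energy, moves the barrier, counted from the reactant at its lowest located minimum, by 0.8 kcal/mol, which counts as about the same. Then, going from the gas phase to a conductor-like polarizable continuum model of toluene at B3LYP-D3(BJ)/def2-SVP, in electronic energy, moves the barrier, counted from the reactant at its lowest located minimum, by 0.0 kcal/mol, which counts as about the same. Finally, going from the gas phase to the SMD (solvation model based on density) continuum model of toluene at B3LYP-D3(BJ)/def2-SVP, in electronic energy, moves the barrier, counted from the reactant at its lowest located minimum, by 0.3 kcal/mol, which counts as about the same.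

What remains is where the step leads. The step delivers a reaction energy in electronic energy between the minima at the two ends of the path at ωB97M-V/def2-TZVP//B3LYP-D3(BJ)/def2-SVP in the gas phase that comes to -20.9 kcal/mol. The calculation also finds a reaction energy in electronic energy between the minima at the two ends of the path at B3LYP-D3(BJ)/def2-SVP in the gas phase that comes to -20.4 kcal/mol. It further arrives at a reaction energy in electronic energy between the separate, relaxed molecules of the two sides at ωB97M-V/def2-TZVP//B3LYP-D3(BJ)/def2-SVP in the gas phase that comes to -21.0 kcal/mol. The blind forecast of -21.0 kcal/mol for the reaction energy in electronic energy between the separate, relaxed molecules of the two sides at ωB97M-V/def2-TZVP//B3LYP-D3(BJ)/def2-SVP in the gas phase was exactly right, which counts as a hit.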